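One bond has to be made in `C[C:7]#[N+:1][N-:3]/[C:5](C)=[N:6]/c1ccccn1>>C[c:7]1[n:1][n:3][c:5](C)[n:6]1-c1ccccn1`: C7-N6 forms, and no bond breaks as drawn. N3-C5 rises to a double bond, C7-N1 drops from a triple to a double bond and C5-N6 drops to a single bond. The drawn product carries a five-membered ring. As drawn, from left to right, this step is a ring closure of an N-imidoyl nitrile imine to a 4H-1,2,4-triazole.

How high is the saddle point on the way there, and which number deserves the name of the barrier? A starting convention is needed before anything can be quoted. The level is ωB97M-V/def2-TZVP//B3LYP-D3(BJ)/def2-SVP in the gas phase and the energies are given in electronic energy, unless something else is named; a barrier is counted from the minimum at the reactant end of the path. On this convention the ring closure has a 4.2 kcal/mol barrier at ωB97M-V/def2-TZVP//B3LYP-D3(BJ)/def2-SVP in the gas phase, in electronic energy, above the minimum at the reactant end of the path.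

What becomes of that figure once the vibrations enter? With zero-point energy the step has a 3.7 kcal/mol barrier at ωB97M-V/def2-TZVP//B3LYP-D3(BJ)/def2-SVP in the gas phase, in electronic energy with zero-point energy, above the minimum at the reactant end of the path. Enthalpy gives a 3.2 kcal/mol barrier at ωB97M-V/def2-TZVP//B3LYP-D3(BJ)/def2-SVP in the gas phase, in enthalpy, above the minimum at the reactant end of the path. The harmonic free energy gives a 4.7 kcal/mol barrier at ωB97M-V/def2-TZVP//B3LYP-D3(BJ)/def2-SVP in the gas phase, in free energy (harmonic, 1 atm), above the minimum at the reactant end of the path. The geometry's own level offers the same comparison: at B3LYP-D3(BJ)/def2-SVP in the gas phase, free energy (harmonic, 1 atm) in place of electronic energy moves the barrier, counted from the minimum at the reactant end of the path, by 0.5 kcal/mol, which counts as about the same.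

And how are the soft vibrations handled? The treatment of low modes after Grimme gives each vibration an entropy between that of a harmonic oscillator and that of a free rotor, the softer the vibration the closer to the rotor, while zero-point energy and enthalpy stay harmonic. Under this treatment the step has a 4.3 kcal/mol barrier at ωB97M-V/def2-TZVP//B3LYP-D3(BJ)/def2-SVP in the gas phase, in free energy (low modes after Grimme, 1 atm), above the minimum at the reactant end of the path. Again the geometry's own level offers the comparison: at B3LYP-D3(BJ)/def2-SVP in the gas phase, free energy (low modes after Grimme, 1 atm) in place of electronic energy moves the barrier, counted from the minimum at the reactant end of the path, by 0.1 kcal/mol, which counts as about the same.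

What does the standard state do? The harmonic treatment, on the new standard state, gives a 4.7 kcal/mol barrier at ωB97M-V/def2-TZVP//B3LYP-D3(BJ)/def2-SVP in the gas phase, in free energy (harmonic, 1 M), above the minimum at the reactant end of the path. The treatment after Grimme, on that state, gives a 4.3 kcal/mol barrier at ωB97M-V/def2-TZVP//B3LYP-D3(BJ)/def2-SVP in the gas phase, in free energy (low modes after Grimme, 1 M), above the minimum at the reactant end of the path.

What do other levels say about the same three structures? With the saddle point and the minima on both sides kept as optimised at B3LYP-D3(BJ)/def2-SVP, the barrier in electronic energy above the minimum at the reactant end of the path in the gas phase comes to 5.2 kcal/mol at B3LYP-D3(BJ)/def2-SVP, 5.7 kcal/mol at B3LYP/6-31G(d), 5.8 kcal/mol at M06-2X/6-311+G(d,p) and 4.2 kcal/mol at ωB97M-V/def2-TZVP. Taken one at a time, going from B3LYP-D3(BJ)/def2-SVP to B3LYP/6-31G(d)//B3LYP-D3(BJ)/def2-SVP, in electronic energy in the gas phase, moves the barrier, counted from the minimum at the reactant end of the path, by 0.5 kcal/mol, which counts as about the same. Likewise, going from B3LYP-D3(BJ)/def2-SVP to M06-2X/6-311+G(d,p)//B3LYP-D3(BJ)/def2-SVP, in electronic energy in the gas phase, moves the barrier, counted from the minimum at the reactant end of the path, by 0.6 kcal/mol, which counts as about the same.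

What does a surrounding continuum do to the barrier? The barrier, counted from the minimum at the reactant end of the path, moves by 0.8 kcal/mol, which counts as about the same, on the way from the gas phase into a conductor-like polarizable continuum model of acetonitrile, at B3LYP-D3(BJ)/def2-SVP, in electronic energy. Next, the barrier, counted from the minimum at the reactant end of the path, moves by 0.9 kcal/mol, which counts as about the same, on the way from the gas phase into the SMD (solvation model based on density) continuum model of acetonitrile, at B3LYP-D3(BJ)/def2-SVP, in electronic energy. Then, the barrier, counted from the minimum at the reactant end of the path, moves by 0.4 kcal/mol, which counts as about the same, on the way from the gas phase into a conductor-like polarizable continuum model of toluene, at B3LYP-D3(BJ)/def2-SVP, in electronic energy. Last, the barrier, counted from the minimum at the reactant end of the path, moves by 0.6 kcal/mol, which counts as about the same, on the way from the gas phase into the SMD (solvation model based on density) continuum model of toluene, at B3LYP-D3(BJ)/def2-SVP, in electronic energy.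

Where does the step lead? The ring closure has a reaction energy of -49.3 kcal/mol at B3LYP-D3(BJ)/def2-SVP in the gas phase, in electronic energy, between the minima at the two ends of the path. It has a reaction energy of -56.8 kcal/mol at ωB97M-V/def2-TZVP//B3LYP-D3(BJ)/def2-SVP in the gas phase, in electronic energy, between the minima at the two ends of the path.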